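`C[C:9](=O)[C:6](C)(C)[CH:2]=[O:1]`

Two bonds carry this rearrangement: C9-O1 forms and C9-C6 breaks. The starting material is `C[C:9](=O)[C:6](C)(C)[CH:2]=[O:1]`, a keto aldehyde in which the quaternary carbon C6 holds two methyl groups, the acetyl carbon C9 and the aldehyde carbon C2. The product is `C[C:9](=O)[O:1][CH:2]=[C:6](C)C`, an enol acetate. Read side by side, the two drawings show an acetyl group that leaves carbon and ends up on oxygen. Two further bonds change along with that. C6-C2 rises to a double bond. C2-O1 drops to a single bond. The reacting atoms are O1, C2, C6 and C9, and at the transition state they form a ring of four atoms.

That leaves several things open. How high is the barrier for moving an acetyl group across such a ring? Where on the path does the transition state lie? How long are C9-O1 and C9-C6 as the acetyl carbon crosses over? Does the path pass through any resting place on the way?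

A word on conventions comes ahead of the numbers: the bond orders are of Wiberg's kind, in the IAO basis and the charges are IAO charges. For the energies, energies are given in electronic energy at B3LYP-D3(BJ)/def2-SVP in the gas phase, unless something else is named, and a barrier is counted from the minimum at the reactant end of the path.

On the shape of the path, the path has a single stage. The acetyl group therefore has no stop between carbon and oxygen, and the path can be walked from one end to the other.

The place to begin is the reactant end of the stretch, and the thing to look at is the distance from the aldehyde oxygen to the acetyl carbon, set against the carbon-carbon bond that still holds the acetyl group. In the calculation, at 3% of the stretch of the path in which the bonds change the electronic energy at B3LYP-D3(BJ)/def2-SVP in the gas phase is 15.8 kcal/mol above the minimum at the reactant end of the path, with C9-O1 at 2.30 Å (bond order 0.04), C9-C6 at 1.65 Å (0.86).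

The next thing to look at is the middle of the stretch, where C9 sits between its two partners. There at 50% of that stretch the energy is 48.6 kcal/mol, with C9-O1 at 1.75 Å (bond order 0.52), C9-C6 at 2.15 Å (0.31).

Where is the saddle point relative to this? By the computed path, the transition state lies at 47% of the stretch of the path in which the bonds change. Seen through the bond orders, judged by how far the bond changes have come, the transition state is central.

How do the two bonds at C9 pace themselves? For the bond to oxygen, C9-O1 reaches half of its change at 49% of the stretch of the path in which the bonds change. For the bond to carbon, C9-C6 reaches half of its change at 40% of that stretch.

What remains is the height of the climb, the number a synthetic chemist asks for when judging such an acyl shift. The path's own top corresponds to a barrier of 49.0 kcal/mol in electronic energy above the minimum at the reactant end of the path at B3LYP-D3(BJ)/def2-SVP in the gas phase. A single-point energy on the same geometries yields a barrier of 52.5 kcal/mol in electronic energy above the minimum at the reactant end of the path at ωB97M-V/def2-TZVP//B3LYP-D3(BJ)/def2-SVP in the gas phase.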